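`C[CH:3]=[N+:9]=[N-:4].CC[C:2](C)=[CH2:7]`

Methyl and hydrogen sit on C3, the carbon of the diazo compound, and methyl and ethyl sit on C2, the inner carbon of the alkene, in `C[CH:3]=[N+:9]=[N-:4].CC[C:2](C)=[CH2:7]>>CC[C@@:2]1(C)[N:4]=[N:9][C@@H:3](C)[CH2:7]1`. C7, the other alkene carbon, is a methylene end that carries two hydrogens and no further group. N9 is the central nitrogen of the diazo compound, bonded to C3 and to N4, and as drawn it bears the formal positive charge. N4 is the terminal nitrogen and bears the formal negative charge.

Now read across the arrow. Two bonds form in this step. C3-C7 joins the diazo carbon to the methylene end. N4-C2 joins the terminal nitrogen to the carbon with the methyl and ethyl groups. In the same step C3-N9 drops to a single bond, and C7-C2 drops to a single bond. The link between N9 and N4 is drawn as a double bond on both sides of the arrow, and the formal charges of the diazo group are gone in the product.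

The product is one five-membered ring, running C2, N4, N9, C3, C7 and back to C2. C7 stands between the two carbons that carry groups, so it links C2 and C3 as the ring's methylene. C2 keeps its methyl and ethyl groups and is now bonded to four different groups: methyl, ethyl, N4 and C7. C3 keeps its methyl group and hydrogen, and its other two neighbours are N9 and C7. Both C2 and C3 are stereocentres in the product as drawn. At the transition state the reacting atoms form a ring of five atoms.

No structure was relaxed in a solvent: each number there rests on single points at the gas-phase geometries and is set against the gas phase; energies are electronic, at B3LYP-D3(BJ)/def2-SVP, the barrier counted from the complex of the two partners; 0.5 kcal/mol or less counts as about the same. For this step the calculation gives a barrier of 16.4 kcal/mol in the gas phase. With the conductor-like model, acetonitrile raises the barrier by 0.3 kcal/mol; toluene raises it by 0.2 kcal/mol: both count as about the same as in the gas phase. With SMD, acetonitrile lowers the barrier by 0.1 kcal/mol; toluene lowers it by 0.2 kcal/mol: both count as about the same as in the gas phase. For each solvent the two continuum models, the conductor-like one and SMD, give barriers within 0.5 kcal/mol of each other. Charges are IAO charges. The labelled atoms are C3, N9 and N4 of the diazo compound and C7 and C2 of the alkene: C3-C7 and N4-C2 are the new bonds at them, and C3-N9 and C7-C2 drop to a single bond. Signs aside, the labelled atoms bear 0.30 e less charge at the transition state than at the reactant end of the path. Take 100 steps computed alike whose labelled atoms bear over 0.10 e less charge, signs aside, at the transition state: acetonitrile in the conductor-like model lowers the barrier in 31 of them, leaves it about the same in 37 and raises it in 32; this step is among the 37 with about the same barrier; in SMD acetonitrile leaves this step's barrier about the same.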